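`C/[CH:7]=[CH:1]\N.N=[C:6]=[O:9]`

Can you find the bonds to be made, C7-C6 and C1-O9, and the double bonds to be reduced, C1-C7 and C6-O9, in the reaction as drawn? Here it is: `C/[CH:7]=[CH:1]\N.N=[C:6]=[O:9]>>[H]/N=[C:6]1\[O:9][CH:1](N)[CH:7]1C`. A carbon-carbon bond forms, a carbon-oxygen bond forms, a carbon-carbon double bond becomes a single bond and a carbon-oxygen double bond becomes a single bond: this step and the other members of its class, steps that start from two molecules, taken from a public data set and computed anew, share this pattern of bonds. The class takes in which changing bonds share an atom and leaves out all else in a structure; in size the members go up to 10 non-hydrogen atoms.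

What are the two molecules? The first is a propene with an amino group at one end of its double bond: C1 holds the amino group and one hydrogen, C7 holds the methyl group and one hydrogen, and C1-C7 is the double bond between them. The second is isocyanic acid, three heavy atoms in a row: C6 stands in the middle, with a double bond to O9 and a double bond to a nitrogen that carries one hydrogen.

Which end of the alkene goes where? C7-C6 joins the methyl-bearing carbon to the central carbon of the acid, and C1-O9 joins the amino-bearing carbon to the oxygen. C1-C7 drops to a single bond, and C6-O9 drops to a single bond as well.

What is new in the product? A four-membered ring, an oxetane, has closed. C1 now bears the amino group beside O9, C7 bears the methyl group beside C6, and C6 bears an imine group outside the ring.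

Gas phase, electronic energies, barriers from the separated molecules; the geometries come from B3LYP-D3(BJ)/def2-SVP. At B3LYP/def2-SVP this step's barrier is 30.1 kcal/mol, at B3LYP-D3(BJ)/def2-SVP 25.3 kcal/mol: a move by -4.8 kcal/mol. Eight of ten of the 193 steps of its class computed alike show a move between -7.1 kcal/mol and -4.8 kcal/mol, with a median of -5.7 kcal/mol: this step lies at the upper edge of that span. What carries over to a next step computed alike is the barrier at B3LYP/def2-SVP plus the class's median, with an allowance of 1.4 kcal/mol, as an estimate of the barrier at B3LYP-D3(BJ)/def2-SVP: of the steps counted, eight of ten or more bear that out. Two distances for this step: 4.8 kcal/mol between its barriers at B3LYP/def2-SVP and at B3LYP-D3(BJ)/def2-SVP as they stand, 0.9 kcal/mol once the median is added (24.4 kcal/mol): the latter is within the allowance. This step is itself among the 193 steps counted.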